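At the reactant end of the path the two partners are exactly the molecules drawn on the left, with every bond as written, and I want to know what it costs to stitch them into one ring. Here is the drawing: `C[C:6]#[N+:9][O-:5].CCN(C)[C:1]#[N:2]>>CCN(C)[c:1]1[o:5][n:9][c:6](C)[n:2]1`

Read the left side atom by atom. In `C[C:6]#[N+:9][O-:5]`, C6 carries a methyl group and is triple-bonded to N9; N9 carries the formal plus charge, and O5, bonded to N9, carries the formal minus charge. In `CCN(C)[C:1]#[N:2]`, C1 is triple-bonded to N2 and also sits on a nitrogen bearing a methyl group and an ethyl group.

The step drawn here, read from left to right, is a 1,3-dipolar cycloaddition of a nitrile oxide to a nitrile.

Now the right side. It holds a ring of five atoms, O5, N9, C6, N2 and C1, with the methyl group still on C6 and the amine nitrogen still on C1. Two bonds must form to close it: C6-N2 joins the carbon end of one partner to the nitrogen end of the other, and O5-C1 joins the oxygen end to the cyano carbon. C6-N9 and N2-C1 are triple bonds on the left and ring bonds on the right. For a chemist looking at this drawing, three things are open: where the top of the climb sits, how high it is, and how the two new bonds share the work.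

Where does the transition state lie? The transition state lies at 25% of the stretch of the path in which the bonds change. What follows is electronic energy at B3LYP-D3(BJ)/def2-SVP in the gas phase wherever nothing else is named, with each barrier counted from the complex of the two partners. For the climb to that transition state the calculation gives a barrier in electronic energy above the complex of the two partners at B3LYP-D3(BJ)/def2-SVP in the gas phase that comes to 19.9 kcal/mol. Beside it stands a barrier in electronic energy above the complex of the two partners at ωB97M-V/def2-TZVP//B3LYP-D3(BJ)/def2-SVP in the gas phase that comes to 20.3 kcal/mol.

The charges are IAO charges and the bond orders are of Wiberg's kind, in the IAO basis. How far have the two forming bonds come at that transition state? The two forming bonds have made 20% of their change in bond order at the transition state, on average: by that measure (under 40% early, over 60% late) it is early; where it lies on the way, in per cent of the stretch, is another measure.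

Do C6-N2 and O5-C1 change together or one after the other? Along the path O5-C1 lags behind C6-N2. C6-N2 reaches half of its change at 43% of the stretch of the path in which the bonds change, and O5-C1 reaches half of its change at 64% of that stretch. The path has a single stage.

Look next at the pairs C6 with N2 and O5 with C1. At 50% of the stretch of the path in which the bonds change the electronic energy at B3LYP-D3(BJ)/def2-SVP in the gas phase is 7.7 kcal/mol above the complex of the two partners, with C6-N2 at 1.69 Å (bond order 0.76), O5-C1 at 2.13 Å (0.41).

Then stay with C6-N2 and O5-C1, the two bonds that close the ring. At 98% of that stretch the energy is -42.4 kcal/mol, with C6-N2 at 1.39 Å (bond order 1.19), O5-C1 at 1.46 Å (1.02).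

At 98% of that stretch the path is not yet at its end: the energy there lies 10.7 kcal/mol above the minimum at the product end of the path. End to end, the calculation gives a reaction energy of -53.1 kcal/mol in electronic energy between the minima at the two ends of the path at B3LYP-D3(BJ)/def2-SVP in the gas phase.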